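Student: What do people mean by "the barrier" of a step, when one saddle point seems to carry several numbers?

Tutor: Take the bonds to be made and broken in `Clc1ccc([C@@H:5]2[CH:9]=[CH:7][O:1]2)cc1>>Clc1ccc(/[CH:5]=[CH:9]/[CH:7]=[O:1])cc1`: O1-C5 breaks, O1-C7 rises to a double bond, C9-C5 rises to a double bond and C7-C9 drops to a single bond. The ring drawn on the left has four atoms, and the right side has lost it. The step drawn here, read from left to right, is a four-electron ring opening of a 2H-oxete.

Two questions stand open. How high does the saddle point lie above the reactant? And how does that height move when the kind of energy, the level of theory or the medium is changed?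

Every height needs a zero and a kind of energy. Unless something else is named, an energy here is an electronic energy at ωB97M-V/def2-TZVP on geometries from B3LYP-D3(BJ)/def2-SVP in the gas phase, and a barrier is counted from the reactant at its lowest located minimum. On that footing the step has a 20.8 kcal/mol barrier in electronic energy above the reactant at its lowest located minimum at ωB97M-V/def2-TZVP//B3LYP-D3(BJ)/def2-SVP in the gas phase.

Now walk through the kinds of energy, one at a time. Zero-point energy comes next, and with it the step has a 19.5 kcal/mol barrier in electronic energy with zero-point energy above the reactant at its lowest located minimum at ωB97M-V/def2-TZVP//B3LYP-D3(BJ)/def2-SVP in the gas phase. Enthalpy is the following rung, where the calculation shows a 19.4 kcal/mol barrier in enthalpy above the reactant at its lowest located minimum at ωB97M-V/def2-TZVP//B3LYP-D3(BJ)/def2-SVP in the gas phase. Free energy brings a 20.3 kcal/mol barrier in free energy (harmonic, 1 atm) above the reactant at its lowest located minimum at ωB97M-V/def2-TZVP//B3LYP-D3(BJ)/def2-SVP in the gas phase. A separate treatment of the low modes brings a 19.9 kcal/mol barrier in free energy (low modes after Grimme, 1 atm) above the reactant at its lowest located minimum at ωB97M-V/def2-TZVP//B3LYP-D3(BJ)/def2-SVP in the gas phase.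

The standard state of a free energy says at which pressure or concentration each species is counted, and for a dissolved species it is a fixed reference concentration. Taken to that concentration scale, the step has a 20.3 kcal/mol barrier in free energy (harmonic, 1 M) above the reactant at its lowest located minimum at ωB97M-V/def2-TZVP//B3LYP-D3(BJ)/def2-SVP in the gas phase. With the low modes treated separately once again, it has a 19.9 kcal/mol barrier in free energy (low modes after Grimme, 1 M) above the reactant at its lowest located minimum at ωB97M-V/def2-TZVP//B3LYP-D3(BJ)/def2-SVP in the gas phase.

Now hold the geometries fixed and change the method. With the saddle point and the minima on both sides kept as optimised at B3LYP-D3(BJ)/def2-SVP, the barrier in electronic energy above the reactant at its lowest located minimum in the gas phase comes to 16.3 kcal/mol at B3LYP-D3(BJ)/def2-SVP, 15.7 kcal/mol at B3LYP/6-31G(d), 20.0 kcal/mol at ωB97X-D/6-311+G(d,p), 22.1 kcal/mol at ωB97X-D/def2-SVP and 20.8 kcal/mol at ωB97M-V/def2-TZVP. Take three of these as shifts against the level of the geometries, one at a time. For the first, in electronic energy in the gas phase, the change from B3LYP-D3(BJ)/def2-SVP to B3LYP/6-31G(d)//B3LYP-D3(BJ)/def2-SVP moves the barrier, counted from the reactant at its lowest located minimum, by 0.6 kcal/mol, which counts as about the same. For the second, in electronic energy in the gas phase, the change from B3LYP-D3(BJ)/def2-SVP to ωB97X-D/6-311+G(d,p)//B3LYP-D3(BJ)/def2-SVP raises the barrier, counted from the reactant at its lowest located minimum, by 3.8 kcal/mol. And for the third, in electronic energy in the gas phase, the change from B3LYP-D3(BJ)/def2-SVP to ωB97X-D/def2-SVP//B3LYP-D3(BJ)/def2-SVP raises the barrier, counted from the reactant at its lowest located minimum, by 5.8 kcal/mol.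

Last come the solvent shifts, two continuum models for each of two solvents. For the one solvent, going from the gas phase to a conductor-like polarizable continuum model of acetonitrile at B3LYP-D3(BJ)/def2-SVP, in electronic energy, lowers the barrier, counted from the reactant at its lowest located minimum, by 1.4 kcal/mol, and going from the gas phase to the SMD (solvation model based on density) continuum model of acetonitrile at B3LYP-D3(BJ)/def2-SVP, in electronic energy, moves the barrier, counted from the reactant at its lowest located minimum, by 0.9 kcal/mol, which counts as about the same. For the other, going from the gas phase to a conductor-like polarizable continuum model of toluene at B3LYP-D3(BJ)/def2-SVP, in electronic energy, moves the barrier, counted from the reactant at its lowest located minimum, by 0.7 kcal/mol, which counts as about the same, and going from the gas phase to the SMD (solvation model based on density) continuum model of toluene at B3LYP-D3(BJ)/def2-SVP, in electronic energy, moves the barrier, counted from the reactant at its lowest located minimum, by 0.5 kcal/mol, which counts as about the same.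

That leaves the place where the step leads, the product on the right. The step shows a reaction energy in electronic energy between the minima at the two ends of the path at B3LYP-D3(BJ)/def2-SVP in the gas phase that comes to -33.3 kcal/mol. It also shows a reaction energy in electronic energy between the minima at the two ends of the path at ωB97M-V/def2-TZVP//B3LYP-D3(BJ)/def2-SVP in the gas phase that comes to -26.8 kcal/mol.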